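The 2-pyridyl member: `O=[C:9]1[O:5][CH2:7][C@H:2]1c1ccccn1>>O=[C:9]=[O:5].c1ccc([CH:2]=[CH2:7])nc1`. The 4-pyridyl member: `O=[C:9]1[O:5][CH2:7][C@H:2]1c1ccncc1>>O=[C:9]=[O:5].c1cc([CH:2]=[CH2:7])ccn1`.

Each of the two reactions drawn here, read from left to right, is a loss of carbon dioxide from a beta-lactone ([2+2] cycloreversion to an alkene).

Same in both: a four-membered beta-lactone ring made of C2, C7, O5 and C9. C9 is the carbonyl carbon, bonded to the ring oxygen O5 and to C2. O5 is also bonded to the methylene carbon C7, and C7 is bonded to C2, which carries one hydrogen and the pyridine ring and is the drawn stereocentre. Two bonds break, C2-C9 and C7-O5, and no bond forms between atoms that were apart. C2-C7 rises to a double bond, and O5-C9 rises to a double bond. The one change between the members is the pyridyl group on C2. It sits directly on C2, an atom of the breaking bond C2-C9, attached through a ring carbon in both. In the 2-pyridyl member the ring nitrogen is bonded to that attachment carbon; in the 4-pyridyl member the ring nitrogen stands opposite it, across the six-membered ring. Products: carbon dioxide, made of C9, O5 and the carbonyl oxygen, and an alkene in which C2 and C7 form a vinyl group on the pyridine ring. The stereocentre at C2 is gone in that alkene.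

The geometries come from B3LYP-D3(BJ)/def2-SVP for both levels; all barriers here are electronic energies in the gas phase; both members' barriers are counted from the reactant at its lowest located minimum; at 1.0 kcal/mol or less a gap counts as too close to call. The 2-pyridyl member comes to a barrier of 37.2 kcal/mol at B3LYP/def2-SVP, the 4-pyridyl member to one of 38.5 kcal/mol; the gap is 1.3 kcal/mol, and the lower barrier is the 2-pyridyl member's. At B3LYP-D3(BJ)/def2-SVP one finds a barrier of 36.6 kcal/mol for the 2-pyridyl member and of 37.9 kcal/mol for the 4-pyridyl member, a gap of 1.3 kcal/mol with the 2-pyridyl member as the lower. Between B3LYP/def2-SVP and B3LYP-D3(BJ)/def2-SVP the two barriers move by -0.6 kcal/mol (the 2-pyridyl member) and -0.6 kcal/mol (the 4-pyridyl member); the gap, the 4-pyridyl member's barrier less the 2-pyridyl member's, stays at +1.3 kcal/mol: unchanged to the tenth. With 196 pairs of 106 reactions of this class counted, a gap moves by 0.2 kcal/mol in the median where a barrier moves by 0.7 kcal/mol (sizes alone), and by 0.4 kcal/mol or less in eight pairs of ten; where the gap is called at B3LYP/def2-SVP, in 147 pairs, the order holds at B3LYP-D3(BJ)/def2-SVP in 144, turns in none and is too close to call in 3; this pair is one of those counted. If a further pair of this class is in question, the gap at B3LYP-D3(BJ)/def2-SVP is usually found within 0.4 kcal/mol of the gap at B3LYP/def2-SVP; the barriers themselves move at least twice as far: 0.7 kcal/mol in the median against 0.2 kcal/mol; the 0.4 kcal/mol comes from the spread of the gaps' moves and says nothing of the error of either level. Worked on this pair: a move of 0.0 kcal/mol, within the allowance of 0.4 kcal/mol; the order of the two holds, with the 2-pyridyl member the lower at B3LYP/def2-SVP as at B3LYP-D3(BJ)/def2-SVP.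

How often such an estimate holds was counted on some computed cases of the class; for further cases it may hold less often.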